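`C[N:9]=[N+:8]=[N-:4].Fc1c(F)c(F)c([C:5]#[CH:1])c(F)c1F`

Student: When this azide meets this alkyne, what changes in the bonds, and how high is the barrier?

Tutor: Start with the ring of five atoms in which the bonds change: N9, N8 and N4 from the azide, C5 and C1 from the alkyne. Here is the step as drawn: `C[N:9]=[N+:8]=[N-:4].Fc1c(F)c(F)c([C:5]#[CH:1])c(F)c1F>>C[n:9]1[n:8][n:4][c:5](-c2c(F)c(F)c(F)c(F)c2F)[cH:1]1`. As drawn, from left to right, this step is a 1,3-dipolar cycloaddition of an azide to an alkyne.

In the azide, N9 carries the methyl group and has a double bond to N8; N8 bears a formal plus charge and has a double bond to N4, which bears a formal minus charge. In the alkyne, C5 carries the benzene ring with its five fluorine atoms, C1 carries the hydrogen, and C1-C5 is the triple bond. Now walk round the ring in the product: N9 to N8, N8 to N4, N4 to C5, C5 to C1, and C1 back to N9. Three of those links are there in the starting molecules: N9-N8, N8-N4 and C1-C5. The other two are new: N9-C1 joins the nitrogen with the methyl group to the carbon with the hydrogen, and N4-C5 joins the end nitrogen to the carbon with the fluorinated ring. The formal charges are gone in the product as drawn.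

Two conventions come next. The level is B3LYP-D3(BJ)/def2-SVP in the gas phase and the energies are given in electronic energy, unless something else is named; a barrier is counted from the complex of the two partners. Bond orders are Wiberg bond orders in the IAO basis and charges are IAO charges.

To follow the new bonds, take the atom pairs N9 with C1 and N4 with C5. 4% into the stretch of the path in which the bonds change, the electronic energy at B3LYP-D3(BJ)/def2-SVP in the gas phase stands at 12.4 kcal/mol above the complex of the two partners; N9-C1 is 2.37 Å long (bond order 0.10), N4-C5 is 2.61 Å long (0.06).

Where does the transition state lie? The transition state comes at 30% of the stretch of the path in which the bonds change.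

How far have the two new bonds come there? The two forming bonds have made 22% of their change in bond order at the transition state, on average: by that measure (under 40% early, over 60% late) it is early; where it lies on the way, in per cent of the stretch, is another measure. Along the path the bonds change in one stage.

How high is the climb to the transition state? The climb comes out as an 18.4 kcal/mol barrier in electronic energy above the complex of the two partners at B3LYP-D3(BJ)/def2-SVP in the gas phase. Beside it stands a 22.3 kcal/mol barrier in electronic energy above the complex of the two partners at ωB97M-V/def2-TZVP//B3LYP-D3(BJ)/def2-SVP in the gas phase.

Now return to N9-C1 and N4-C5. 52% into the stretch of the path in which the bonds change, the electronic energy at B3LYP-D3(BJ)/def2-SVP in the gas phase stands at 9.3 kcal/mol above the complex of the two partners; N9-C1 is 1.82 Å long (bond order 0.67), N4-C5 is 2.07 Å long (0.54). The point at 52% of that stretch is not the path's end: its energy stands 79.8 kcal/mol above the minimum at the product end of the path. For the step as a whole the calculation gives a reaction energy of -70.5 kcal/mol in electronic energy between the minima at the two ends of the path at B3LYP-D3(BJ)/def2-SVP in the gas phase.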